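`C/[N:9]=[C:8](\C#N)[CH:7]=[C:6](C)[CH3:5]>>C[NH:9]/[C:8](C#N)=[CH:7]\[C:6](C)=[CH2:5]`

`CCC/[C:8]([CH:7]=[C:6](C)[CH3:5])=[N:9]\C>>CCC/[C:8](=[CH:7]/[C:6](C)=[CH2:5])[NH:9]C`

The two reactions drawn here belong to one class: read from left to right, each is a [1,5] sigmatropic shift of hydrogen from a methyl group, cis to the imine carbon and facing the lone pair of nitrogen, to the nitrogen of a 1-azadiene, giving a dienamine.

The reacting framework is the same in the cyano member and the propyl member: a chain of five heavy atoms, N9, C8, C7, C6 and C5. N9 carries a methyl group and is double-bonded to C8, C8 is single-bonded to C7, and C7 is double-bonded to C6. C6 carries two methyl groups; the carbon of one of them is C5, which holds the migrating hydrogen H5. In both members, the H5-N9 bond forms and the H5-C5 bond breaks. C5-C6 rises to a double bond, and C7-C8 rises to a double bond. C6-C7 drops to a single bond, and C8-N9 drops to a single bond. The one group that is changed stands on C8: a cyano group in the cyano member, a propyl group in the propyl member. C8 belongs to neither H5-N9 nor H5-C5; it is bonded directly to N9, the atom that takes up H5. Each product is a dienamine in which N9 bears the former H5 and its methyl group. C5 has become a methylene end, C6 retains one methyl group, and the cyano or propyl group remains on C8.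

No lower barrier is named where the two lie within 1.0 kcal/mol; both levels use one set of geometries, optimised at B3LYP-D3(BJ)/def2-SVP; either member's barrier starts from the reactant at its lowest located minimum; every barrier below is an electronic energy in the gas phase.

The cyano member comes to a barrier of 25.0 kcal/mol at B3LYP-D3(BJ)/def2-SVP, the propyl member to one of 23.1 kcal/mol: the propyl member has the lower barrier, by 1.9 kcal/mol.

At B3LYP-D3(BJ)/def2-TZVP one finds a barrier of 26.6 kcal/mol for the cyano member and of 25.0 kcal/mol for the propyl member: the two lie 1.6 kcal/mol apart, and the propyl member has the lower barrier.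

Going from B3LYP-D3(BJ)/def2-SVP to B3LYP-D3(BJ)/def2-TZVP, the barrier of the cyano member moves by +1.6 kcal/mol, that of the propyl member by +1.9 kcal/mol; the propyl member's barrier less the cyano member's makes a gap of -1.9 kcal/mol before the change and of -1.6 kcal/mol after, a move of 0.3 kcal/mol.

Among 163 counted pairs that 135 reactions of the class form, by size, the median move is 1.7 kcal/mol for a barrier and 0.3 kcal/mol for a gap, and eight gaps of ten move by 0.8 kcal/mol or less; taken over the 91 pairs whose gap is called at B3LYP-D3(BJ)/def2-SVP: the same order at B3LYP-D3(BJ)/def2-TZVP in 82, the other order in none, too close to call in 9; this pair is among those counted.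

If a further pair of this class is in question, the gap at B3LYP-D3(BJ)/def2-SVP stands for the gap at B3LYP-D3(BJ)/def2-TZVP, give or take 0.8 kcal/mol in eight cases of ten; against a gap's 0.3 kcal/mol, a barrier's own median move is 1.7 kcal/mol: twice as much or more; how true either level is lies outside these numbers.

Here the gap moves by 0.3 kcal/mol, which is within the allowance of 0.8 kcal/mol; the propyl member has the lower barrier at B3LYP-D3(BJ)/def2-SVP and at B3LYP-D3(BJ)/def2-TZVP alike: the order holds.

How often such an estimate holds was counted on some computed cases of the class; for further cases it may hold less often.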